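Reaction as drawn, read for what sits at the reacting atoms: `[CH:3]#[N+:4][S-:6].c1coc([C:1]2=[CH:9]CCC2)c1>>c1coc([C@@:1]23CCC[C@@H:9]2[S:6][N:4]=[CH:3]3)c1`.

The step drawn here, read from left to right, is a 1,3-dipolar cycloaddition of a nitrile sulfide to an alkene.

The nitrile sulfide `[CH:3]#[N+:4][S-:6]` is a chain of three heavy atoms: C3, N4, S6. C3 carries one hydrogen and a triple bond to N4. N4 has the formal plus charge, and S6, the other end of the chain, has the formal minus charge. The two ends, C3 and S6, are the atoms that take on new partners.

The alkene `[CH:9]1=[C:1](c2ccco2)CCC1` is a cyclopentene with a furan ring on one of its alkene carbons. That carbon is C1: it bears the furan through the furan carbon next to the ring oxygen, it bears a ring methylene, and it has no hydrogen. C9, the other alkene carbon, bears one hydrogen and a ring methylene. Three methylene groups in all complete the carbocycle.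

Now the bonds. C3-C1 forms, joining the end of the chain that carries hydrogen to the furan-bearing alkene carbon. S6-C9 forms, joining the sulfur end to the alkene carbon that carries hydrogen. C3-N4 goes from a triple to a double bond, and C1-C9 drops to a single bond. No bond breaks as drawn.

What is new in the product `[CH:3]1=[N:4][S:6][C@H:9]2CCC[C@@:1]12c1ccco1` is a five-membered ring with sulfur and nitrogen bonded to each other, fused to the carbocycle. C1 now bears four carbons and no hydrogen, with the furan still on it. C9 bears its hydrogen and S6, and C3 bears its hydrogen and a double bond to N4. The formal charges are gone, and C1 and C9 are drawn as stereocentres.

Both barriers count from the separated molecules, at B3LYP-D3(BJ)/def2-SVP, with geometries and harmonic frequencies of that level, as ideal gases at 298.15 K and 1 atm each; in this class two molecules meet at the saddle point.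

The Gibbs free energy of activation is the electronic barrier plus the changes in zero-point energy and thermal enthalpy, plus the entropy term, which is minus the temperature times the change in entropy.

A correction of +12.5 kcal/mol leads from 5.2 kcal/mol in electronic energy to 17.7 kcal/mol in free energy.

By itself the entropy term is +12.1 kcal/mol: two molecules that moved freely are one unit at the saddle point, and that motion is now vibration.

In the 491 reactions counted for this class the median correction is +13.3 kcal/mol, four in five from +12.2 kcal/mol to +14.8 kcal/mol; here it lies inside that range.

For a further reaction of the class: its electronic barrier plus 13.3 kcal/mol, margin 1.5 kcal/mol: enough in at least four of five counted reactions.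

For this reaction the sum is 18.5 kcal/mol, the computed barrier 17.7 kcal/mol: a gap of 0.8 kcal/mol, inside the margin.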